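Across the reaction `C[C:8](=O)[O:6]/[CH:4]=[CH:1]\[CH:2]=[N:9]\Cc1ccccc1>>C[C:8](=O)[N:9](Cc1ccccc1)/[CH:2]=[CH:1]\[CH:4]=[O:6]`, N9-C8 forms and O6-C8 breaks. The step drawn here, read from left to right, is a 1,5-shift of an acyl group from oxygen to nitrogen. The molecule on the left is the acetate ester of an enol and also an imine. Its oxygen O6 is bonded to the carbonyl carbon C8 on one side and to the vinyl carbon C4 on the other. From C4 a chain of three carbons runs to the nitrogen: a double bond joins C4 to C1, a single bond joins C1 to C2, and a second double bond joins C2 to N9. The remaining partner of N9 is the benzyl group. Each of C4, C1 and C2 carries one hydrogen. Beside O6, C8 carries a methyl group and a carbonyl oxygen. The molecule on the right is an amide and also an aldehyde. N9-C8 is the new bond. N9 is now the amide nitrogen, bonded to C8, C2 and the benzyl methylene, and C8 is the amide carbonyl carbon. O6-C8 is lost, and O6 is now the aldehyde oxygen on C4. Along the chain, C4-O6 rises to a double bond, C1-C4 drops to a single bond, C2-C1 rises to a double bond, and N9-C2 drops to a single bond. In the product, C2 is the alkene carbon that bears the nitrogen, and C1 links it to the aldehyde carbon C4. One set of geometries, optimised at B3LYP-D3(BJ)/def2-SVP, serves both levels; the energies are electronic, in the gas phase; reaction energies are differences between the reactant and the product, each at its lowest located minimum. This step's reaction energy reads -8.5 kcal/mol at B3LYP-D3(BJ)/def2-SVP and -5.8 kcal/mol at B3LYP-D3(BJ)/def2-TZVP: the reaction energy shifts by +2.7 kcal/mol. Over 156 counted steps of this class, the median shift is +1.5 kcal/mol, with eight of ten between +0.6 kcal/mol and +2.4 kcal/mol; among those counted, this step lies over that span. On a further step of the class, the estimate of the reaction energy at B3LYP-D3(BJ)/def2-TZVP is the value at B3LYP-D3(BJ)/def2-SVP plus 1.5 kcal/mol, allowing 0.9 kcal/mol, that span's farthest reach from its median; the margin tells how well the one level can stand in for the other in this class, not how accurate either is. Worked on this step, -8.5 kcal/mol plus 1.5 kcal/mol makes -7.0 kcal/mol; the calculation at B3LYP-D3(BJ)/def2-TZVP has -5.8 kcal/mol; the difference, 1.2 kcal/mol, is outside the margin.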